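`O=S(=O)(c1ccccc1)[N:8]=[N+:5]=[N-:9].C[C:6]#[C:1]Br>>C[c:6]1[n:8](S(=O)(=O)c2ccccc2)[n:5][n:9][c:1]1Br`

`CC(C)(C)[N:8]=[N+:5]=[N-:9].C[C:6]#[C:1]Br>>CC(C)(C)[n:8]1[n:5][n:9][c:1](Br)[c:6]1C`

Taken from left to right as drawn, the one reaction is a 1,3-dipolar cycloaddition of an azide to an alkyne and so is the other.

The single change between the two drawings is the group on N8: a phenylsulfonyl group, bonded through sulfur, in the phenylsulfonyl member, and a tert-butyl group, bonded through its central carbon, in the tert-butyl member. On the left-hand side of each reaction stand two molecules. One is an azide, a chain of three nitrogens with N5 in the middle, a plus charge on N5, a minus charge on N9 at the free end, and the group on N8 at the other end. The other is an alkyne, with C6 carrying a methyl group and C1 carrying bromine. On the right-hand side stands one molecule, a five-membered ring running N8, N5, N9, C1, C6 and back to N8, with no formal charges. Two bonds are new in it, the same two in both members: N8-C6 forms and N9-C1 forms. The triple bond between C6 and C1 is gone, and those two carbons are joined inside the ring. The changed group stands directly on an atom that gains a new bond. On the left-hand side it is bonded to N8 at the end of the chain; on the right-hand side it is bonded to N8 in the ring, with C6 as the neighbouring ring atom.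

The four reaction energies are electronic energies, computed at B3LYP-D3(BJ)/def2-SVP; reaction energies are ranked with their signs, the more negative being the lower, and not ranked at 1.0 kcal/mol or less apart; a reaction energy is, for both members, the difference between the separate, relaxed molecules of the two sides, left-hand side subtracted from right-hand side; the same structures, those optimised in the gas phase, are used in both media.

In the gas phase the reaction energy of the phenylsulfonyl member is -69.3 kcal/mol and that of the tert-butyl member -73.6 kcal/mol, so that the tert-butyl member lies 4.3 kcal/mol lower.

In a conductor-like polarizable continuum model of toluene, -69.3 kcal/mol is computed as the reaction energy of the phenylsulfonyl member, -74.8 kcal/mol as that of the tert-butyl member: a difference of 5.5 kcal/mol, and the tert-butyl member lies lower.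

The difference, the tert-butyl member's reaction energy less the phenylsulfonyl member's, is itself a reaction energy: that of a formal exchange, the tert-butyl member's reaction run forwards and the phenylsulfonyl member's run backwards.

The phenylsulfonyl member's reaction energy shifts by 0.0 kcal/mol between the gas phase and the conductor-like model of toluene; the tert-butyl member's shifts by -1.2 kcal/mol; with its sign, the difference is -4.3 kcal/mol before and -5.5 kcal/mol after the change, 1.2 kcal/mol apart.

Within the class (420 counted pairs from 327 reactions), 0.2 kcal/mol is the median size of a difference's change, 0.6 kcal/mol that of a reaction energy's shift; in eight pairs out of ten the change is 0.6 kcal/mol or less; 264 pairs can be ranked in the gas phase, and in the conductor-like model of toluene the ranking is unchanged in 237, reversed in none and lost, as too close, in 27; this pair was itself counted.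

For one more pair from the class, take the difference as it stands in the gas phase and use that value in the conductor-like model of toluene: eight pairs out of ten stay within 0.6 kcal/mol; of the 264 ranked pairs the ranking survives in 237; the 0.2 kcal/mol of a difference compares with 0.6 kcal/mol for a reaction energy on its own: at least double; the accuracy of the continuum model is not what these counts test.

Carried over unchanged, this pair's difference would be off by 1.2 kcal/mol, outside the 0.6 kcal/mol allowed; and the tert-butyl member keeps the lower reaction energy from the gas phase to the conductor-like model of toluene.

How often such an estimate holds was counted on some computed cases of the class; for further cases it may hold less often.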